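Question: how high is the barrier of the step `F/[CH:9]=[CH:3]/CCC/[CH:7]=[CH:6]/[C:4](Cl)=[CH2:1]>>F[C@H:9]1[CH2:1][C:4](Cl)=[CH:6][C@H:7]2CCC[C@@H:3]21`, and which numbers can stand for that barrier?

Fluorine sits on C9, which carries a double bond to C3. A chain of three methylene carbons links C3 to C7. C7 carries a double bond to C6, C6 is joined to C4, and C4 bears the chlorine and a double bond to the methylene end C1. Two bonds form, C1-C9 and C7-C3. C4-C6 rises to a double bond, while C1-C4, C6-C7 and C9-C3 each drop to a single bond. The product as drawn holds a six-membered ring fused to a five-membered ring.

The step drawn here, read from left to right, is an intramolecular Diels-Alder reaction.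

The transition state treated here is the trans one. The forecaster reasoned that neither partner was strongly activated. It thought that the chlorine was only weakly withdrawing. It also judged that the fluorine made its alkene only somewhat electron poor. The barrier should then be that of a thermal step with weak activation, plus some extra cost in the tether for the trans arrangement. The forecaster expected the change of two pi bonds into two sigma bonds to release much energy. It thought that fluorine would gain further from moving onto a saturated carbon. It expected the trans-fused skeleton with its ring double bond to take some of that gain back.

What follows is electronic energy at ωB97M-V/def2-TZVP on geometries from B3LYP-D3(BJ)/def2-SVP in the gas phase, with each barrier counted from the reactant at its lowest located minimum, wherever nothing else is named.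

On this count the step has a 31.3 kcal/mol barrier above the reactant at its lowest located minimum, in electronic energy at ωB97M-V/def2-TZVP//B3LYP-D3(BJ)/def2-SVP in the gas phase. Concerning the height of the climb, the blind forecast of 27.0 kcal/mol for the barrier in electronic energy above the reactant at its lowest located minimum at ωB97M-V/def2-TZVP//B3LYP-D3(BJ)/def2-SVP in the gas phase lies 4.3 kcal/mol under the calculated value.

Zero-point energy is the vibrational energy that a molecule keeps even in its lowest state. With this term included, the calculation arrives at a 31.7 kcal/mol barrier above the reactant at its lowest located minimum, in electronic energy with zero-point energy at ωB97M-V/def2-TZVP//B3LYP-D3(BJ)/def2-SVP in the gas phase. Enthalpy brings a 30.5 kcal/mol barrier above the reactant at its lowest located minimum, in enthalpy at ωB97M-V/def2-TZVP//B3LYP-D3(BJ)/def2-SVP in the gas phase. Free energy brings a 34.6 kcal/mol barrier above the reactant at its lowest located minimum, in free energy (harmonic, 1 atm) at ωB97M-V/def2-TZVP//B3LYP-D3(BJ)/def2-SVP in the gas phase. The treatment of the low modes comes next, with a 33.5 kcal/mol barrier above the reactant at its lowest located minimum, in free energy (low modes after Grimme, 1 atm) at ωB97M-V/def2-TZVP//B3LYP-D3(BJ)/def2-SVP in the gas phase. The standard state enters with a 34.6 kcal/mol barrier above the reactant at its lowest located minimum, in free energy (harmonic, 1 M) at ωB97M-V/def2-TZVP//B3LYP-D3(BJ)/def2-SVP in the gas phase and a 33.5 kcal/mol barrier above the reactant at its lowest located minimum, in free energy (low modes after Grimme, 1 M) at ωB97M-V/def2-TZVP//B3LYP-D3(BJ)/def2-SVP in the gas phase.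

The path ends in a reaction energy that comes to -42.2 kcal/mol between the minima at the two ends of the path, in electronic energy at ωB97M-V/def2-TZVP//B3LYP-D3(BJ)/def2-SVP in the gas phase. Its ends also carry a reaction energy that comes to -37.6 kcal/mol between the minima at the two ends of the path, in electronic energy at B3LYP-D3(BJ)/def2-SVP in the gas phase. The step itself has a reaction energy that comes to -39.1 kcal/mol between the reactant and the product, each at its lowest located minimum, in electronic energy at ωB97M-V/def2-TZVP//B3LYP-D3(BJ)/def2-SVP in the gas phase. The blind forecast of -37.0 kcal/mol for the reaction energy in electronic energy between the reactant and the product, each at its lowest located minimum at ωB97M-V/def2-TZVP//B3LYP-D3(BJ)/def2-SVP in the gas phase lies 2.1 kcal/mol over the calculated value.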